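`[Au+:3]<-1(<-[C:4]2N(C(C)C)C=CN2C(C)C)<-[C:1](C)#[C:5]1c1cn([C@@H]2CO[C@H](CO)S2)c(nc1[NH2:2])=O`

Next to Au3 we see C4 and the alkyne carbons C1 and C5, that pair held side-on. We write the whole step on the board: `[Au+:3]<-1(<-[C:4]2N(C(C)C)C=CN2C(C)C)<-[C:1](C)#[C:5]1c1cn([C@@H]2CO[C@H](CO)S2)c(nc1[NH2:2])=O>>[Au:3]([C:5]1c2c([NH2+:2][C:1]=1C)nc(=O)n([C@H]1S[C@@H](CO)OC1)c2)<-[C:4]1N(C=CN1C(C)C)C(C)C`. At the start Au3 holds a diisopropyl imidazolylidene carbene. The origin of both geometries and energies is a neural network potential, OrbMol v2. The system is a singly charged cation, computed without a counterion. The step is the closure of a five-membered ring by a neighbouring heteroatom on a gold-bound alkyne. We read along the alkyne: C1 carries a methyl group, and C5 sits on a pyrimidinone ring whose ring nitrogen bears an oxathiolane ring. The amino nitrogen N2 sits on the ring carbon adjacent to the one bearing C5. As the drawing has it, C1-N2 forms while Au3-C1 breaks. In the end form, Au3 holds C4 and C5, and the new ring joins N2, C1, C5 and the pyrimidinone carbons between them.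

The drawing leaves us several questions. How far is N2 from C1 in the transition structure? Has Au3 already let go of C1 there? Does Au3 tighten its hold on C5 as the ring forms? How much of the alkyne survives at the transition state? How does Au3 swing around C5, and do C4, Au3 and C5 stay in line?

We take the shape first. At the saddle point C1-N2 is 2.21 Å, after the step 1.53 Å. At the transition state Au3-C1 comes to 2.84 Å; it is 2.24 Å before the step and 3.09 Å after the step. Au3-C5 moves from 2.22 Å through 2.08 Å in the transition structure to 2.05 Å. Before the step C5-C1 is 1.23 Å, at the saddle point 1.27 Å, after the step 1.34 Å. The angle Au3-C5-C1 goes from 75° before the step to 114° at the saddle and to 131° after the step. The angle C4-Au3-C5 is 174° in the transition state and 175° after the step. OrbMol v2 approximates ωB97M-V/def2-TZVPD, and a small network trained at that level on similar steps corrected its electronic energies. We turn now to the cost of the step: what does the climb take, and where does the end form lie against the start? The zero is the starting form, in gas-phase electronic energy, where nothing else is named. The ring-forming step takes a 22.8 kcal/mol barrier in electronic energy, and beside it we write a barrier that comes to 25.5 kcal/mol in free energy (298 K, one atmosphere, low modes treated after Grimme). The path was traced from one starting conformer. Zero-point energy is left out of the electronic energies. Thermal terms stem from the uncorrected potential. The second minimum sits 4.9 kcal/mol above the first in electronic energy. We add 17.9 kcal/mol in electronic energy for the reverse step to the board. In free energy at 298 K the end lies at 10.2 kcal/mol against the start. The other steps of the cycle were not calculated.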